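The diene `FC(F)(F)/[CH:1]=[CH:3]/[CH:7]=[CH2:8]` carries the trifluoromethyl group on its end carbon C1, and its other end, C8, is a bare methylene. The dienophile `CO/[CH:9]=[CH:2]/C#N` has a methoxy group on C9 and a cyano group on C2. Three of the four carbons that must find a new partner thus bear a group, and C8 alone bears none.

Which ends can join? C8 can bond to either carbon of the dienophile, and C1 then takes the other. The exo meta path, `FC(F)(F)/[CH:1]=[CH:3]/[CH:7]=[CH2:8].CO/[CH:9]=[CH:2]/C#N>>CO[C@@H:9]1[C@H:1](C(F)(F)F)[CH:3]=[CH:7][CH2:8][C@H:2]1C#N`, forms C8-C2 and C1-C9. The exo ortho path, `FC(F)(F)/[CH:1]=[CH:3]/[CH:7]=[CH2:8].CO/[CH:9]=[CH:2]/C#N>>CO[C@@H:9]1[CH2:8][CH:7]=[CH:3][C@H:1](C(F)(F)F)[C@H:2]1C#N`, forms C8-C9 and C1-C2. Each pairing also has an endo path that forms the same two bonds, the names exo and endo going by the cyano group, and this makes four rival paths. In all four, C3-C7 rises to a double bond, C3-C1 and C8-C7 drop to single bonds, and C2-C9 drops to a single bond. The reacting atoms form a ring of six atoms at each transition state.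

What could be foreseen from the structures alone? The forecaster reasoned that the methoxy group would push density onto C2 and that C9 would be the electrophilic end. On the diene it thought that the trifluoromethyl group would draw density through the conjugated system and that the strongest electrophilic character would appear at C8. The forecaster expected that C2 would pair best with C8 and that C9 would be left to C1. It reasoned that the ortho pairing would join carbons of the wrong polarities and would bring the trifluoromethyl group against the cyano group at the forming C1-C2 bond. The forecaster expected that both ortho paths would lie above both meta paths. It reasoned that the pi system of an endo cyano group would interact with the developing diene backbone. The forecaster expected that endo would lie below exo within each pairing.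

Here the level is ωB97M-V/def2-TZVP//B3LYP-D3(BJ)/def2-SVP in the gas phase, energies are told in electronic energy and a barrier is measured from the separated molecules, save where something else is named. The blind forecast that the barriers would rise in the order the endo meta path, the exo meta path, the endo ortho path and the exo ortho path does not hold: in rising order of the barrier in electronic energy above the separated molecules at ωB97M-V/def2-TZVP//B3LYP-D3(BJ)/def2-SVP in the gas phase: the exo meta path, 21.9 kcal/mol; the endo meta path, 24.8 kcal/mol; the exo ortho path, 26.3 kcal/mol; the endo ortho path, 27.6 kcal/mol.

With the barriers named, how far have the forming bonds come at each transition state? The bond orders are of Wiberg's kind, in the IAO basis, at B3LYP-D3(BJ)/def2-SVP. Starting from the first drawn reaction, C8-C2 stands at 43% of its change in bond order at the transition state of the exo meta path, and C1-C9 stands at 33% of its change in bond order. In the exo ortho pairing of atoms, C8-C9 stands at 43% of its change in bond order at the transition state of the exo ortho path, and C1-C2 stands at 37% of its change in bond order. Its endo counterpart comes next: C8-C9 stands at 43% of its change in bond order at the transition state of the endo ortho path, and C1-C2 stands at 38% of its change in bond order. At the transition state of the endo ortho path, C8-C9 and C1-C2 are about equally far along. For the remaining path, C8-C2 stands at 45% of its change in bond order at the transition state of the endo meta path, and C1-C9 stands at 33% of its change in bond order.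

What separates the two meta paths in energy? The exo meta path is favoured over the endo meta path, of the paths computed, and the barrier in electronic energy above the separated molecules at ωB97M-V/def2-TZVP//B3LYP-D3(BJ)/def2-SVP in the gas phase of the exo meta path lies 2.9 kcal/mol below that of the endo meta path.

And across the two pairings? The barrier in electronic energy above the separated molecules at ωB97M-V/def2-TZVP//B3LYP-D3(BJ)/def2-SVP in the gas phase of the exo ortho path lies 4.4 kcal/mol above that of the exo meta path. Over all four paths the calculation comes to a range of 5.7 kcal/mol between the lowest and the highest value of the barrier in electronic energy above the separated molecules at ωB97M-V/def2-TZVP//B3LYP-D3(BJ)/def2-SVP in the gas phase in the series.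

Where does each transition state stand along its path? For the meta pairing, the transition state of the exo meta path is early, and the transition state of the endo meta path is early. For the ortho pairing, the transition state of the exo ortho path is central, and the transition state of the endo ortho path is central.

How evenly do the two new bonds form within each transition state? In rising order of the synchronicity at the transition state: the endo meta path, 0.84, and the exo meta path, 0.87, about the same; the exo ortho path, 0.93, and the endo ortho path, 0.94, about the same.

Each path ends in its own six-membered ring with one double bond, and the last question is what that ring comes to in energy. For `CO[C@H]1[C@H](C#N)CC=C[C@H]1C(F)(F)F` the calculation has a reaction energy of -40.0 kcal/mol in electronic energy between the separate, relaxed molecules of the two sides at ωB97M-V/def2-TZVP//B3LYP-D3(BJ)/def2-SVP in the gas phase on the exo meta path. For `CO[C@@H]1CC=C[C@H](C(F)(F)F)[C@H]1C#N` it has a reaction energy of -39.3 kcal/mol in electronic energy between the separate, relaxed molecules of the two sides at ωB97M-V/def2-TZVP//B3LYP-D3(BJ)/def2-SVP in the gas phase on the exo ortho path. The product `CO[C@H]1CC=C[C@H](C(F)(F)F)[C@@H]1C#N` shows a reaction energy of -40.0 kcal/mol in electronic energy between the separate, relaxed molecules of the two sides at ωB97M-V/def2-TZVP//B3LYP-D3(BJ)/def2-SVP in the gas phase on the endo ortho path. The product `CO[C@H]1[C@H](C(F)(F)F)C=CC[C@@H]1C#N` shows a reaction energy of -41.0 kcal/mol in electronic energy between the separate, relaxed molecules of the two sides at ωB97M-V/def2-TZVP//B3LYP-D3(BJ)/def2-SVP in the gas phase on the endo meta path.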